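`CC(=O)[N-:6]/[N+:5](C)=[N:3]/C.C/[CH:7]=[CH:2]/OC(F)(F)F>>CC(=O)[N:6]1[N:5](C)[N:3](C)[C@@H:2](OC(F)(F)F)[C@@H:7]1C`

`C/[N:3]=[N+:5](\C)[N-:6]C(=O)C(F)(F)F.C/[CH:7]=[CH:2]/OC(F)(F)F>>C[N:3]1[N:5](C)[N:6](C(=O)C(F)(F)F)[C@H:7](C)[C@H:2]1OC(F)(F)F`

The two reactions drawn here belong to one class: read from left to right, each is a 1,3-dipolar cycloaddition of an azimine to an alkene.

Same in both the acetyl member and the trifluoroacetyl member: the alkene and the nitrogen chain of the azimine. The alkene has a methyl on C7 and a trifluoromethoxy group on C2, trans across the C2-C7 double bond. The azimine is a chain of three nitrogens, N3, N5 and N6, with a methyl on the end atom N3 and another on the middle atom N5. As drawn, N5 carries a formal plus charge, N6 carries a formal minus charge, and N3-N5 is the double bond of the chain.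

Two bonds form, N3-C2 and N6-C7, so the two ends of the chain close onto the two alkene carbons. No bond is drawn as breaking. N3-N5 drops to a single bond, and so does C2-C7. Each member goes through an endo transition state, with the methyl on C7 as the reference group.

The one change is the acyl group on N6, an atom that takes a new bond. The acetyl member has a methyl on the carbonyl carbon, and the trifluoroacetyl member has a trifluoromethyl group there. The carbonyl carbon is bonded directly to N6.

Each product is a saturated ring of five atoms, running N3, N5, N6, C7, C2, with no formal charges. The acyl group stays on N6, a methyl sits on each of N3, N5 and C7, and the trifluoromethoxy group sits on C2.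

Both kinds of energy are computed on one set of geometries, optimised at B3LYP-D3(BJ)/def2-SVP, with the harmonic frequencies from there; the barriers are given at B3LYP-D3(BJ)/def2-SVP, in the gas phase, all of them; the zero of both barriers is the separated molecules; a gap is called only where it is larger than 1.0 kcal/mol; a free energy here means 298.15 K and an ideal gas at 1 atm for every molecule; at the saddle point the two molecules move as one: of two molecules' translation and rotation only one molecule's is left, and the free energy counts that loss where the electronic energy does not.

The barriers in electronic energy are 8.7 kcal/mol for the acetyl member and 6.8 kcal/mol for the trifluoroacetyl member: the two lie 1.9 kcal/mol apart, and the trifluoroacetyl member has the lower barrier.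

The acetyl member comes to a barrier of 25.3 kcal/mol in free energy, the trifluoroacetyl member to one of 23.3 kcal/mol, a gap of 2.0 kcal/mol with the trifluoroacetyl member as the lower.

Going from electronic energy to free energy, the barrier of the acetyl member moves by +16.6 kcal/mol, that of the trifluoroacetyl member by +16.5 kcal/mol: the gap (the trifluoroacetyl member's barrier less the acetyl member's) goes from -1.9 kcal/mol to -2.0 kcal/mol and so moves by 0.1 kcal/mol.

Among 192 counted pairs that 165 reactions of the class form, the sizes of the moves have these medians: 15.6 kcal/mol for a barrier, 0.5 kcal/mol for a gap; for eight of ten gaps the move is 0.9 kcal/mol or less; where the gap is called in electronic energy, in 120 pairs, the order holds in free energy in 101, turns in none and is too close to call in 19; this pair is among those counted.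

Turning to a further pair of the class, the gap in electronic energy stands for the gap in free energy, give or take 0.9 kcal/mol in eight cases of ten; a barrier by itself moves by 15.6 kcal/mol in the median, at least twice as far as a gap (0.5 kcal/mol); what is counted is what the change of the kind of energy does to a pair's gap, not the error of the harmonic treatment.

This pair's own move of the gap, 0.1 kcal/mol, lies within the 0.9 kcal/mol that covers eight cases of ten; the order of the two holds, with the trifluoroacetyl member the lower in electronic energy as in free energy.

How often such an estimate holds was counted on some computed cases of the class; for further cases it may hold less often.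

B3LYP-D3(BJ)/def2-SVP puts the electronic barriers too low: on the same geometries ωB97M-V/def2-TZVP gives 16.9 kcal/mol for the acetyl member and 15.5 kcal/mol for the trifluoroacetyl member.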